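How do the atoms change in `N#C[C:1]1=[CH:3][CH:7]=[CH:6]C1.N#C[C:2]#[CH:8]>>N#C[C@:1]12C[C@H:6]([CH:7]=[CH:3]1)[CH:8]=[C:2]2C#N`, and how far apart do two kinds of calculation put its barrier?

Two new bonds have to be made, C1-C2 and C6-C8, and no bond has to be broken outright, although C1-C3, C7-C6, C3-C7 and C2-C8 all change their order. As drawn, from left to right, this step is a Diels-Alder reaction with an alkyne as the dienophile.

Let us take the molecules in turn. The diene is `N#C[C:1]1=[CH:3][CH:7]=[CH:6]C1`, a ring of five carbon atoms. C1-C3 and C7-C6 are its two double bonds, and C3-C7 is the single bond between them, with C1 and C6 as the two ends of the diene. An unlabelled methylene carbon, joined to both C1 and C6, closes the ring. C1 carries a cyano group, while C3, C7 and C6 each carry one hydrogen.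

The alkyne is `N#C[C:2]#[CH:8]`. Its triple bond is C2-C8, with a second cyano group on C2 and a hydrogen on C8. Each new bond joins an end of the diene to an end of the alkyne: C1 bonds to C2, and C6 bonds to C8. The two cyano-bearing carbons thus become neighbours, and so do the two hydrogen-bearing carbons C6 and C8.

Within the diene, C1-C3 drops to a single bond, C7-C6 drops to a single bond, and C3-C7 rises to a double bond. C2-C8 drops to a double bond.

The product is the bicyclic `N#C[C@:1]12C[C@H:6]([CH:7]=[CH:3]1)[CH:8]=[C:2]2C#N`, in which the methylene carbon bridges C1 and C6. C1 now bears four carbon neighbours, one of them the cyano carbon, and C6 bears three carbon neighbours and its hydrogen.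

Counted from the separated molecules: electronic energies, gas phase, geometries from B3LYP-D3(BJ)/def2-SVP throughout. 21.3 kcal/mol at B3LYP/def2-SVP, 13.5 kcal/mol at B3LYP-D3(BJ)/def2-SVP: this step's barrier moves by -7.8 kcal/mol between the two. For that change the class's median is -8.5 kcal/mol over 78 steps computed alike; eight of ten lie between -9.8 kcal/mol and -7.3 kcal/mol; this step lies inside that span. For a next step of this class computed alike: add the class's median to the barrier at B3LYP/def2-SVP and allow for 1.3 kcal/mol: so near the sum came to the barrier at B3LYP-D3(BJ)/def2-SVP in eight of ten or more of these steps. For this step the sum is 12.8 kcal/mol and the barrier at B3LYP-D3(BJ)/def2-SVP 13.5 kcal/mol: 0.7 kcal/mol apart, within the allowance.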